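`[O:4]=[CH:8][NH:7][CH3:5]`

The single change between the two structures is the group on C5: a hydrogen in `[CH3:5][NH:7][CH:8]=[O:4]`, a methyl group in `C[CH2:5][NH:7][CH:8]=[O:4]`. In both reactants C5 is bonded to N7, which is bonded to the formyl carbon C8, and C8 carries O4. In both products, `[H]/[N:7]=[CH:8]/[O:4][CH3:5]` and `[H]/[N:7]=[CH:8]/[O:4][CH2:5]C`, C5 is bonded to O4. Written with labels, the hydrogen member is `[O:4]=[CH:8][NH:7][CH3:5]>>[H]/[N:7]=[CH:8]/[O:4][CH3:5]`. Between the two drawings C5-O4 forms and C5-N7 breaks, and the reacting atoms C5, N7, C8 and O4 form a ring of four atoms at the transition state. The varied group therefore stands on the very atom that exchanges one bond for another.

What does the methyl group do to the barrier? How long are the two bonds to C5 at each saddle point, and how evenly do they change?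

On conventions, what follows is electronic energy at ωB97X-D3/def2-TZVP in the gas phase wherever nothing else is named, with each barrier counted from the reactant as the data set optimised it. The energies at ωB97X-D3/def2-TZVP are those of the data set of Grambow, Pattanaik and Green; the set checked for each saddle point that the motion of the imaginary mode fits the bonds that change and reports no path followed down from any of them; bond orders, charges and any energy named at B3LYP-D3(BJ)/def2-SVP are ours, on the data set's geometries. For the barrier, the computed result is that from the hydrogen member to the methyl member the barrier in electronic energy at ωB97X-D3/def2-TZVP in the gas phase (above the reactant as the data set optimised it) goes down by 2.7 kcal/mol, from 77.1 kcal/mol to 74.4 kcal/mol.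

The transition states can now be set side by side, beginning with the bond that C5 gives up. For this distance, C5-N7 at the transition state of the methyl member, 2.21 Å, is longer than that bond at the transition state of the hydrogen member, 2.13 Å. The other bond at C5 is the new one to oxygen, where C5-O4 at the transition state of the methyl member, 2.12 Å, is longer than that bond at the transition state of the hydrogen member, 2.04 Å.

Distances are one description of the saddle point; shares of change in bond order are another, and by bond order is meant the Wiberg bond order in the IAO basis, at B3LYP-D3(BJ)/def2-SVP on the data set's geometries. In these terms, the mean share of their change in bond order that the two forming and breaking bonds have made at the transition state of the hydrogen member, 50%, and that at the transition state of the methyl member, 50%, are about the same, and the transition state is central in both members. How evenly are the changes distributed over the bonds? Here the synchronicity at the transition state of the hydrogen member, 0.87, is larger than that at the transition state of the methyl member, 0.78. Within the methyl member alone, at the transition state of the methyl member, C5-O4 is less advanced than C5-N7.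

The product side remains to be compared: the reaction energy in electronic energy at ωB97X-D3/def2-TZVP in the gas phase (between the two sides as the data set optimised them) for the hydrogen member, 17.8 kcal/mol, and that for the methyl member, 17.2 kcal/mol, are about the same.

And the C5-O4 distance at the transition state beside the barrier?

In this pair the lower barrier in electronic energy at ωB97X-D3/def2-TZVP in the gas phase goes with the longer C5-O4 distance at the transition state.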